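How high is the barrier of the step `C1N(C[C@@H](N)C[C@H]1N)c1n[c:6]([Cl:7])nc(n1)N1C[C@@H](N)C[C@@H](N)C1.c1c[n-:4]cc1>>C1N(C[C@H](N)C[C@@H]1N)c1nc(N2C[C@@H](C[C@@H](C2)N)N)n[c:6](n1)-[n:4]1cccc1.[Cl-:7]`, and how long are C6-N4 and C6-Cl7 at its transition state?

The forecaster reasoned that chloride would leave well and that the ring would hold negative charge well. It expected one concerted event in the gas phase, or at most a very shallow addition intermediate. The forecaster argued that the two amino substituents on the ring should donate their lone pairs into it and should make C6 a poorer electrophile. The forecaster judged the pyrrolide a fairly weak nucleophile because its charge should be shared around its ring. It also expected the anion to sit on the primary amino groups of the substrate in the reactants, and it expected the anion to give up part of that contact to reach C6. Some of that contact might survive at the transition state, and the forecaster argued that the ring nitrogens should offer a strong driving force. For the geometry, the forecaster reasoned that the deactivated ring should push the transition state toward a fairly advanced addition. It expected C6-N4 to be largely formed but long, and it expected C6-Cl7 to be stretched moderately because the loss of chloride should follow the addition.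

Read off the drawing, C6-N4 forms and C6-Cl7 breaks, and Cl7 leaves as chloride. The step is an attack of an anion at a halogen-bearing aromatic carbon.

A neural network potential named OrbMol v2 produced both geometries and energies. Energies are gas-phase free energy (low modes treated after Grimme, at 298 K and 1 atm), counted from the two partners' complex.

The step has an 18.3 kcal/mol barrier. The blind guess of 15.0 kcal/mol for the barrier proved 3.3 kcal/mol too low. Over the whole step the computation shows a reaction energy of -29.6 kcal/mol from start to end of the path, the products lying together as one complex. The start is one located arrangement of the partners, in one conformer, which need not be the lowest.

Now the geometry. GFN2-xTB yielded charges and Wiberg bond orders. The new bond is the next question, and the saddle point has C6-N4 with a bond order of 0.32 at the transition state. For comparison, the optimised structures show C6-N4 at 1.39 Å at the path's product end and C6-N4 at 2.12 Å at the saddle. The guess of 1.80 Å for C6-N4 ended up 0.32 Å too short.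

The carbon-chlorine bond comes next, with C6-Cl7 with a bond order of 0.91. The computed geometries have a C6-Cl7 separation of 1.75 Å at the path's reactant end and C6-Cl7 at 1.77 Å at the transition state. The forecast of 2.05 Å for C6-Cl7 ended up 0.28 Å too long. The potential approximates ωB97M-V with def2-TZVPD. To match DFT on steps of this kind, the energy of the saddle point was lowered by three tenths of a kcal/mol.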